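On seeing the structures, the first thought goes to the hydrogens that must move: `Fc1ccccc1[NH2+:6][BH3-:3].C[C:1](C(F)(F)F)=[O:5]>>Fc1ccccc1[NH:6][BH2:3].C[C@H:1](C(F)(F)F)[OH:5]`. The step drawn here, read from left to right, is a transfer of two hydrogens from an amine borane to a carbonyl group. Partner A is `[BH3-:3][NH2+:6]c1ccccc1F`, which bears H6, B3, N6 and H3, and partner B is `C[C:1](=[O:5])C(F)(F)F`, which bears C1 and O5. Partner A has H6 on N6 and H3 on B3, and N6 also carries the aryl ring with its ortho fluorine. The drawing puts a formal plus charge on N6 and a formal minus charge on B3. Partner B has C1 double-bonded to O5, and C1 also carries a methyl group and the trifluoromethyl group. On the right of the arrow the former H6 stands on O5 and the former H3 stands on C1. Two bonds break, H6-N6 and B3-H3, and two bonds form, H6-O5 and H3-C1, while C1-O5 drops to a single bond.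

The forecaster pictured H3 as hydridic and H6 as protic. It reasoned that the hydride transfer should run ahead of the proton transfer because the hydride step should build the negative charge on oxygen that the proton then neutralizes. H3 was thought to stand roughly midway between B3 and C1. H6 should be only slightly stretched away from N6. The forecaster pictured one transfer as midway and the other as only beginning. It concluded that the transition state would be central overall. For the barrier, the forecaster reasoned that the trifluoromethyl group should make C1 strongly electrophilic and offer the hydride an easy target. It reasoned that the aryl ring should make the hydrogen on N6 more acidic and should also drain electron density from B3. That drain should make the hydride on B3 harder to deliver. The forecaster judged that the balance of these effects should give a barrier lower than that of a simple amine borane with an ordinary ketone.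

Bond orders are Wiberg bond orders in the IAO basis and charges are IAO charges, at B3LYP-D3(BJ)/def2-SVP. The optimised saddle point carries a single imaginary frequency of 500i cm-1, and along the path the bonds change in one stage. At C1 the incoming hydrogen gives an H3-C1 distance of 1.43 Å at the transition state. The forecast of 1.40 Å for H3-C1 was 0.03 Å too short, which counts as a hit. On the nitrogen side the path runs from an H6-N6 distance of 1.03 Å at the reactant end of the path to an H6-N6 distance of 1.10 Å at the transition state. The forecast of 1.15 Å for H6-N6 was 0.05 Å too long, which counts as a hit. At boron the stretch runs from a B3-H3 distance of 1.23 Å at the reactant end of the path to a B3-H3 distance of 1.35 Å at the transition state. The remaining contact, at oxygen, comes to an H6-O5 distance of 1.46 Å.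

Next comes the height of this saddle point. What follows is electronic energy with zero-point energy at B3LYP-D3(BJ)/def2-TZVP on geometries from B3LYP-D3(BJ)/def2-SVP in the gas phase wherever nothing else is named, with each barrier counted from the separated molecules. The climb within the bound pair comes out as a barrier of 6.4 kcal/mol in electronic energy with zero-point energy above the complex of the two partners at B3LYP-D3(BJ)/def2-TZVP//B3LYP-D3(BJ)/def2-SVP in the gas phase. From the separated partners the calculation has a barrier of -2.2 kcal/mol in electronic energy with zero-point energy above the separated molecules at B3LYP-D3(BJ)/def2-TZVP//B3LYP-D3(BJ)/def2-SVP in the gas phase. The blind forecast of 17.0 kcal/mol for the barrier in electronic energy with zero-point energy above the separated molecules at B3LYP-D3(BJ)/def2-TZVP//B3LYP-D3(BJ)/def2-SVP in the gas phase was 19.2 kcal/mol too high. Counted from the separated molecules this barrier is negative: the two first bind to a complex 8.6 kcal/mol below them, and the saddle point still lies below where they started. Across the whole step, from one side of the arrow to the other, the calculation has a reaction energy in electronic energy with zero-point energy between the separate, relaxed molecules of the two sides at B3LYP-D3(BJ)/def2-TZVP//B3LYP-D3(BJ)/def2-SVP in the gas phase that comes to -29.1 kcal/mol.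

What goes into the height of the saddle point can be split by partner. The electronic distortion energy of partner A at B3LYP-D3(BJ)/def2-SVP in the gas phase, 14.7 kcal/mol, and that of partner B, 13.7 kcal/mol, are about the same. Against that cost stands an electronic interaction energy of -36.2 kcal/mol between the two distorted partners at the transition state at B3LYP-D3(BJ)/def2-SVP in the gas phase. The frontier orbitals of the two partners are the next thing to read. The gap from the HOMO of partner B to the LUMO of partner A at B3LYP-D3(BJ)/def2-SVP, 6.8 eV, is larger than the gap from the HOMO of partner A to the LUMO of partner B at B3LYP-D3(BJ)/def2-SVP, 5.6 eV. In the charges of the two partners, partner A has given up 0.28 e of charge at the transition state, and partner B has taken up 0.28 e of charge at the transition state.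

How far have the bonds come at the saddle point? The two bonds that form show an H6-O5 bond order of 0.22 at the transition state and an H3-C1 bond order of 0.37. The two bonds that break show an H6-N6 bond order of 0.66 and a B3-H3 bond order of 0.55. The two bonds between heavy atoms show a C1-O5 bond order of 1.43 and a B3-N6 bond order of 0.85. Expressed as progress, H3-C1 has covered 40% of the way to its product bond order, and H6-O5 has covered 22% of the way to its product bond order. On the side of partner A, B3-H3 has covered 43% of the way to its product bond order, and H6-N6 has covered 21% of the way to its product bond order. B3-H3 is further along than H6-N6 at the transition state, and at the transition state, H6-N6 is less advanced than H3-C1. Turning to the motion across the saddle point, H3-C1 makes up 57% of the stretching of the four forming and breaking bonds in the imaginary mode, and H6-O5 makes up 20% of the stretching of the four forming and breaking bonds in the imaginary mode. For the two bonds that break, B3-H3 makes up 16% of the stretching of the four forming and breaking bonds in the imaginary mode, and H6-N6 makes up 6% of the stretching of the four forming and breaking bonds in the imaginary mode. On average the four forming and breaking bonds stand at 32% of their change in bond order at the transition state, with a synchronicity of 0.79 at the transition state. The blind forecast that the transition state would be central does not hold: this is an early transition state.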